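The four-carbon partner `Br[C:2]([CH:6]=[CH2:7])=[CH2:9]` carries bromine on C2, an inner carbon of the chain; its two ends, C7 and C9, are plain methylene groups. The ring partner `O=C1C=C(Cl)C(=O)[CH:3]=[CH:5]1` is a six-membered ring with two carbonyl groups. C3 and C5 are joined by a double bond, each bears one hydrogen, and each stands next to a carbonyl carbon. The chlorine sits on the other double bond of that ring, which takes no part.

Which bonds must change to reach `O=C1C=C(Cl)C(=O)[C@@H:3]2[CH2:7][CH:6]=[C:2](Br)[CH2:9][C@H:5]12`? C7-C3 forms and C9-C5 forms, so a new six-membered ring closes onto the old one. C6-C2 rises to a double bond that keeps the bromine on C2. C7-C6 drops to a single bond, C2-C9 drops to a single bond, and C3-C5 drops to a single bond. At the saddle point the reacting atoms form a ring of six atoms, in the exo shape.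

How high is this saddle point, and what does one mean by its height? A convention comes before any answer: unless something else is named, an energy here is an electronic energy at ωB97M-V/def2-TZVP on geometries from B3LYP-D3(BJ)/def2-SVP in the gas phase, and a barrier is counted from the separated molecules.

In that convention the climb comes out as a barrier of 15.8 kcal/mol in electronic energy above the separated molecules at ωB97M-V/def2-TZVP//B3LYP-D3(BJ)/def2-SVP in the gas phase.

What happens when the vibrations of the nuclei are counted? Zero-point energy is the vibrational energy that a molecule keeps even in its state of least motion. With it included, the calculation finds a barrier of 17.3 kcal/mol in electronic energy with zero-point energy above the separated molecules at ωB97M-V/def2-TZVP//B3LYP-D3(BJ)/def2-SVP in the gas phase.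

What does the thermal step to enthalpy do? The computed frequencies show that going from electronic energy to enthalpy at B3LYP-D3(BJ)/def2-SVP in the gas phase moves the barrier, counted from the separated molecules, by 1.0 kcal/mol, which counts as about the same. The resulting value is a barrier of 16.8 kcal/mol in enthalpy above the separated molecules at ωB97M-V/def2-TZVP//B3LYP-D3(BJ)/def2-SVP in the gas phase.

And the free energy? Here going from electronic energy to free energy (harmonic, 1 atm) at B3LYP-D3(BJ)/def2-SVP in the gas phase raises the barrier, counted from the separated molecules, by 14.8 kcal/mol. The same saddle point then stands as a barrier of 30.6 kcal/mol in free energy (harmonic, 1 atm) above the separated molecules at ωB97M-V/def2-TZVP//B3LYP-D3(BJ)/def2-SVP in the gas phase.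

Does the treatment of the low modes matter? With the other treatment the result is a barrier of 31.6 kcal/mol in free energy (low modes after Grimme, 1 atm) above the separated molecules at ωB97M-V/def2-TZVP//B3LYP-D3(BJ)/def2-SVP in the gas phase.

What do other levels make of the same geometries? Side by side, keeping the structures of the saddle point and of the minima on both sides as B3LYP-D3(BJ)/def2-SVP gave them, the barrier in electronic energy above the separated molecules in the gas phase is 9.1 kcal/mol at B3LYP-D3(BJ)/def2-SVP, 19.2 kcal/mol at B3LYP/6-31G(d), 12.0 kcal/mol at M06-2X/6-31G(d), 9.5 kcal/mol at PBE0-D3(BJ)/def2-TZVP and 15.8 kcal/mol at ωB97M-V/def2-TZVP.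

How does each stand against the level of the geometry? For one of them, in electronic energy in the gas phase, the change from B3LYP-D3(BJ)/def2-SVP to B3LYP/6-31G(d)//B3LYP-D3(BJ)/def2-SVP raises the barrier, counted from the separated molecules, by 10.1 kcal/mol. For the next, in electronic energy in the gas phase, the change from B3LYP-D3(BJ)/def2-SVP to M06-2X/6-31G(d)//B3LYP-D3(BJ)/def2-SVP raises the barrier, counted from the separated molecules, by 2.9 kcal/mol. For the third, in electronic energy in the gas phase, the change from B3LYP-D3(BJ)/def2-SVP to PBE0-D3(BJ)/def2-TZVP//B3LYP-D3(BJ)/def2-SVP moves the barrier, counted from the separated molecules, by 0.4 kcal/mol, which counts as about the same.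

One question about the kind of energy remains: which standard state? With the low modes treated after Grimme, the other standard state gives a barrier of 29.7 kcal/mol in free energy (low modes after Grimme, 1 M) above the separated molecules at ωB97M-V/def2-TZVP//B3LYP-D3(BJ)/def2-SVP in the gas phase. In the harmonic treatment the computed value is a barrier of 28.7 kcal/mol in free energy (harmonic, 1 M) above the separated molecules at ωB97M-V/def2-TZVP//B3LYP-D3(BJ)/def2-SVP in the gas phase.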